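Notes to self on the carboxyl shift, forecast set against calculation. What the forecaster could see: the two structures, the list of bonds that change, the level and the medium. What it could not see: any energy, any length, any bond order of the calculation.

The structures. The reactant is `C/[C:8](N)=[C:9](/N)[CH2:3][C:5](=O)O` and the product is `C[C:8](N)([C:5](=O)O)[C:9](N)=[CH2:3]`. The carboxyl carbon C5 starts on the methylene carbon C3. In the product it stands on C8, the carbon that also carries a methyl group and an amino group. So C3-C5 breaks and C5-C8 forms. C9, which bears the other amino group, lies between C3 and C8. As drawn, C9-C8 drops to a single bond and C3-C9 rises to a double bond. The reacting atoms C5, C8, C9 and C3 close a ring of four atoms at the transition state.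

Now the forecast. The forecaster reasoned that a migration of a carbon group across three atoms would normally be very costly. It reasoned that the two amino groups should let the three-carbon unit carry positive charge, and that the carboxyl carbon with its two oxygens could carry the negative counterpart. The forecaster pictured the transition state as a tight ion pair, with the carboxyl unit sliding across the cationic fragment. The forecaster argued that this should pull the barrier under that of a plain alkyl shift, but that a cost would remain because the old carbon-carbon bond would have to be largely broken before the new one is made. From the same ion-pair idea it expected both changing bonds to be strongly stretched, with the carboxyl carbon bridging both ends and the breaking bond expected to be the longer of the two. The forecaster judged the reactant to be the more stable end, so the saddle point should in its view lie toward the product side.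

Then the calculation, starting with geometry. For the new bond, the optimised saddle point has a C5-C8 distance of 1.72 Å at the transition state, against a C5-C8 distance of 1.54 Å at the product end of the path. The blind forecast of 2.20 Å for C5-C8 at the transition state is 0.48 Å longer than the calculated value. The old bond starts from a C3-C5 distance of 1.51 Å at the reactant end of the path, and the saddle point has a C3-C5 distance of 1.72 Å at the transition state. On this second length, the forecast of 2.30 Å for C3-C5 is 0.58 Å longer than the calculated value. Side by side: C5-C8 at the transition state, 1.72 Å, and C3-C5, 1.72 Å, are about the same. The saddle point carries a single imaginary frequency of 649i cm-1, and within that mode C3-C5 makes up 57% of the stretching of the two forming and breaking bonds in the imaginary mode.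

Bond orders next. A convention to fix beforehand: the bond orders are of Wiberg's kind, in the IAO basis and the charges are IAO charges, at B3LYP-D3(BJ)/def2-SVP. The two bonds to C5 show a C5-C8 bond order of 0.67 at the transition state and a C3-C5 bond order of 0.70. The carbon frame shows a C3-C9 bond order of 1.09 and a C9-C8 bond order of 1.02. In terms of progress, C5-C8 has covered 73% of the way to its product bond order, while C3-C5 has covered 27% of the way to its product bond order. Over both, the two forming and breaking bonds have made 50% of their change in bond order on average. Where that places the saddle point along the path: the blind forecast that the transition state would be late does not hold: the saddle point is central.

Energies to finish. Convention: the level is ωB97M-V/def2-TZVP//B3LYP-D3(BJ)/def2-SVP in the gas phase and the energies are given in electronic energy, unless something else is named; a barrier is counted from the minimum at the reactant end of the path. Between the two ends the computed path has a reaction energy of 1.1 kcal/mol in electronic energy between the minima at the two ends of the path at ωB97M-V/def2-TZVP//B3LYP-D3(BJ)/def2-SVP in the gas phase. The climb to the four-atom ring comes out as a 52.6 kcal/mol barrier in electronic energy above the minimum at the reactant end of the path at ωB97M-V/def2-TZVP//B3LYP-D3(BJ)/def2-SVP in the gas phase. For the height, the blind forecast of 38.0 kcal/mol for the barrier in electronic energy above the minimum at the reactant end of the path at ωB97M-V/def2-TZVP//B3LYP-D3(BJ)/def2-SVP in the gas phase lies 14.6 kcal/mol under the calculated value.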